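Which bonds have to be made and broken in `[N-:9]=[N+:2]=[O:6].CC[C:4](C)=[CH2:5]>>CC[C@:4]1(C)[O:6][N:2]=[N:9][CH2:5]1`? Two bonds form: O6-C4 and N9-C5. O6-N2 drops to a single bond, and C4-C5 drops to a single bond. Read the right-hand side and you see where each end goes: O6 is bonded to C4, the carbon that carries the methyl and the ethyl group, and N9 is bonded to C5, the methylene end. The product holds a ring of five atoms: C4, O6, N2, N9 and C5. As drawn, from left to right, this step is a 1,3-dipolar cycloaddition of nitrous oxide to an alkene.

Where do you stand with the calculation? The saddle point and the minima on both sides were optimised at B3LYP-D3(BJ)/def2-SVP, and every other level in this lecture is a single point on those structures. At the saddle point the reacting atoms form a ring of five atoms. Two questions are open. How high is the barrier at each level? And how far does the number differ from one level to the next?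

What follows is electronic energy at B3LYP-D3(BJ)/def2-SVP in the gas phase, with each barrier counted from the separated molecules, wherever nothing else is named. Start from the level of the geometry, where the calculation gives a 22.1 kcal/mol barrier in electronic energy above the separated molecules at B3LYP-D3(BJ)/def2-SVP in the gas phase. Beside it stands a reaction energy of -9.5 kcal/mol in electronic energy between the separate, relaxed molecules of the two sides at B3LYP-D3(BJ)/def2-SVP in the gas phase.

What part does the dispersion term play in that barrier? At B3LYP-D3(BJ)/def2-SVP, in electronic energy, the D3(BJ) dispersion term lowers the barrier, counted from the separated molecules, by 5.0 kcal/mol. Take that term away and you are left with a 27.1 kcal/mol barrier in electronic energy above the separated molecules at B3LYP/def2-SVP//B3LYP-D3(BJ)/def2-SVP in the gas phase. For the two sides, the calculation has a reaction energy of -5.0 kcal/mol in electronic energy between the separate, relaxed molecules of the two sides at B3LYP/def2-SVP//B3LYP-D3(BJ)/def2-SVP in the gas phase.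

Now change the basis set of that level. What comes out? The answer is a 24.6 kcal/mol barrier in electronic energy above the separated molecules at B3LYP/6-31G(d)//B3LYP-D3(BJ)/def2-SVP in the gas phase. Its partner is a reaction energy of -9.8 kcal/mol in electronic energy between the separate, relaxed molecules of the two sides at B3LYP/6-31G(d)//B3LYP-D3(BJ)/def2-SVP in the gas phase. Set against B3LYP-D3(BJ)/def2-SVP, B3LYP/6-31G(d)//B3LYP-D3(BJ)/def2-SVP raises the barrier, counted from the separated molecules, by 2.5 kcal/mol; both barriers are in electronic energy in the gas phase.

Next comes another functional, with the dispersion term back in place and the basis set of the geometry's level. What do you get? You get a 22.8 kcal/mol barrier in electronic energy above the separated molecules at PBE0-D3(BJ)/def2-SVP//B3LYP-D3(BJ)/def2-SVP in the gas phase. The two sides stand at a reaction energy of -14.3 kcal/mol in electronic energy between the separate, relaxed molecules of the two sides at PBE0-D3(BJ)/def2-SVP//B3LYP-D3(BJ)/def2-SVP in the gas phase. Set against B3LYP-D3(BJ)/def2-SVP, PBE0-D3(BJ)/def2-SVP//B3LYP-D3(BJ)/def2-SVP moves the barrier, counted from the separated molecules, by 0.7 kcal/mol: the two values count as about the same; both barriers are in electronic energy in the gas phase.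

One functional remains, in two basis sets. Take the basis set you have just used. Here the calculation has a 26.6 kcal/mol barrier in electronic energy above the separated molecules at ωB97X-D/def2-SVP//B3LYP-D3(BJ)/def2-SVP in the gas phase, and for the two sides a reaction energy of -13.8 kcal/mol in electronic energy between the separate, relaxed molecules of the two sides at ωB97X-D/def2-SVP//B3LYP-D3(BJ)/def2-SVP in the gas phase. Set against B3LYP-D3(BJ)/def2-SVP, ωB97X-D/def2-SVP//B3LYP-D3(BJ)/def2-SVP raises the barrier, counted from the separated molecules, by 4.5 kcal/mol; both barriers are in electronic energy in the gas phase.

And the other basis set? The barrier comes out as a 26.8 kcal/mol barrier in electronic energy above the separated molecules at ωB97X-D/6-311+G(d,p)//B3LYP-D3(BJ)/def2-SVP in the gas phase. Beside it you find a reaction energy of -12.8 kcal/mol in electronic energy between the separate, relaxed molecules of the two sides at ωB97X-D/6-311+G(d,p)//B3LYP-D3(BJ)/def2-SVP in the gas phase. Set against B3LYP-D3(BJ)/def2-SVP, ωB97X-D/6-311+G(d,p)//B3LYP-D3(BJ)/def2-SVP raises the barrier, counted from the separated molecules, by 4.7 kcal/mol; both barriers are in electronic energy in the gas phase.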